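`C[CH2:8][CH2:1][C:9](C)(C)[O:4]N`

C8-O4 forms, C1-C8 breaks and C9-O4 breaks in this reaction: `C[CH2:8][CH2:1][C:9](C)(C)[O:4]N>>C[C:9](C)=[CH2:1].C[CH2:8][O:4]N`. A class here gathers steps in which the same bonds change; in this step a carbon-oxygen bond forms, a carbon-carbon bond breaks, a carbon-oxygen bond breaks and a carbon-carbon single bond becomes a double bond; its fellow members are steps that start from one molecule, from two public data sets, recomputed here. The class takes in which changing bonds share an atom and leaves out all else in a structure; in size the members go up to 10 non-hydrogen atoms. What are you looking at on the left? The reactant `C[CH2:8][CH2:1][C:9](C)(C)[O:4]N` is a hydroxylamine: O4 carries an amino group on one side and C9, a tertiary carbon, on the other. Beside O4, C9 bears two methyl groups and C1. C1 is a methylene joined to C8, a second methylene, and C8 carries the terminal methyl group of the chain. Where does O4 end up? The oxygen with its amino group passes from C9 to C8. What happens to the chain? C9-C1 rises to a double bond. At the saddle point the reacting atoms C8, O4, C9 and C1 make a ring of four atoms. What do you get? Two molecules. One is isobutene, `[CH2:1]=[C:9](C)C`, whose new double bond joins C9, with its two methyl groups, to C1, now a terminal methylene. The other is ethoxyamine, `C[CH2:8][O:4]N`, whose new bond joins O4 to C8, now the methylene of an ethyl group. Both barriers are electronic energies in the gas phase, counted from the minimum at the reactant end of the path, on geometries from B3LYP-D3(BJ)/def2-SVP. -0.2 kcal/mol: by so much this step's barrier moves from B3LYP/def2-SVP, 88.2 kcal/mol, to B3LYP-D3(BJ)/def2-SVP, 88.0 kcal/mol. The 343 steps of its class computed alike show -0.1 kcal/mol in the median for that change, eight of ten between -0.8 kcal/mol and +0.4 kcal/mol: this step lies inside that span. In the median the class hardly moves, by -0.1 kcal/mol: what matters is the allowance; for a next step of this class computed alike, add the class's median to its barrier at B3LYP/def2-SVP and allow 0.7 kcal/mol either way for the barrier at B3LYP-D3(BJ)/def2-SVP: eight of ten or more of the counted steps lay inside. With nothing added this step's barriers at B3LYP/def2-SVP and at B3LYP-D3(BJ)/def2-SVP lie 0.2 kcal/mol apart; the class's median added gives a sum of 88.1 kcal/mol, 0.1 kcal/mol away: within the allowance. This step is one of the 343 steps counted. This step's barrier is better taken from ωB97M-V/def2-TZVP, which on the same geometries gives 97.5 kcal/mol.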